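Bonds to make and break, read off `Br[C:9]#[N+:2][O-:6].COC(=O)[C:4](C1CC1)=[O:3]>>COC(=O)[C@@:4]1(C2CC2)[O:6][N:2]=[C:9](Br)[O:3]1`: C9-O3 and O6-C4 form, and no bond is drawn as breaking outright.

As drawn, from left to right, this step is a 1,3-dipolar cycloaddition of a nitrile oxide to a carbonyl group.

The nitrile oxide is `[O-:6][N+:2]#[C:9]Br`: C9 bears bromine and has a triple bond to N2, N2 carries the formal plus charge and has a single bond to O6, and O6 carries the formal minus charge. The carbonyl partner is `COC(=O)[C:4](=[O:3])C1CC1`, a methyl ester with a ketone carbonyl directly on its ester carbon: C4 is double-bonded to O3, and its two other substituents are a cyclopropyl ring and the methyl ester group. As drawn, C9-N2 drops to a double bond and O3-C4 drops to a single bond. New in the product `COC(=O)[C@@:4]1(C2CC2)[O:6][N:2]=[C:9](Br)[O:3]1` is a five-membered ring of C4, O6, N2, C9 and O3, with both formal charges gone; C9 now bears bromine, N2 and O3, and C4, now a stereocentre, bears O3, O6, the cyclopropyl ring and the ester group.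

Both barriers start from the separated molecules; B3LYP-D3(BJ)/def2-SVP is the level of geometries, harmonic frequencies and energies alike; the gases are ideal, 1 atm each, 298.15 K; in this class two molecules meet at the saddle point. To reach a free energy of activation the electronic barrier is corrected for zero-point energy, for thermal enthalpy and, through minus the temperature times its change, for entropy. A barrier of 19.9 kcal/mol in free energy stands beside this step's electronic barrier of 6.9 kcal/mol: the correction is +13.0 kcal/mol. The entropy term alone comes to +13.4 kcal/mol: at the saddle point two molecules move as one unit, and free motion has turned into vibration. 74 steps of the class are counted: their median correction is +13.8 kcal/mol, and four of five run from +12.7 kcal/mol to +14.8 kcal/mol; this step's correction lies inside that range. A margin of 1.1 kcal/mol around the electronic barrier plus 13.8 kcal/mol took in at least four in five of these steps: keep it for a further step. On this step the rule predicts 20.7 kcal/mol, the calculation finds 19.9 kcal/mol, 0.8 kcal/mol away, inside the margin.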